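What barrier does the step written out below have, and how long are its two breaking bonds at the saddle point? The forecaster saw the structures, the changing bonds, the level, the medium and the question, and it saw no number of the calculation.

The reaction as drawn is `CC[N@H+:3]([C@H](C#Cc1c(F)ccc2c1/C(=C/c1[nH]ccc1OC)C(=O)N2)[C@@H](C)O)[C@@:7](Oc1ccccc1)(OC(C)(C)C)[O-:6].c1c[nH:5][c:8](=[O:1])cc1>>CC[N:3]([C@:7](Oc1ccccc1)([OH:6])OC(C)(C)C)[C@H](C#Cc1c2/C(=C/c3[nH]ccc3OC)C(Nc2ccc1F)=O)[C@H](O)C.[OH:1][c:8]1[n:5]cccc1`. The drawing shows a proton relay via 2-pyridone which converts a zwitterionic tetrahedral adduct into the neutral form. In the substrate N3 carries a positive charge and H3, O6 carries a negative charge, and both are bonded to C7. C7 also bears a phenoxy group and a tert-butoxy group. In the pyridone H5 sits on N5, and O1 is doubly bonded to C8. On the right of the arrow the former H5 is on O6 and the former H3 is on O1. Two bonds form, O6-H5 and H3-O1, and two break, N3-H3 and N5-H5.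

The forecaster reasoned that the charge-separated substrate would be a high-energy form in the gas phase. It expected O6 to be very basic and the ammonium at N3 to be very acidic. The forecaster judged that neutralising the two charges should be strongly downhill. It assumed that the tautomerisation of the pyridone would cost little. The forecaster concluded that the transition state should be early and that this should ease the barrier. It reasoned that zero-point loss in the two stretching modes would lower the barrier further. The free energy correction should change little, because the partners should be tightly held.

For the lengths, the forecaster argued that the charge on O6 should be the driving force behind H5. It inferred that N5-H5 should be clearly stretched at the transition state. The forecaster reasoned that O1 should be a poor base until N5 gives up its proton. It expected N3-H3 to stretch only modestly for that reason. It also expected the strong contact between H3 and O1 to stretch this bond somewhat beyond an ordinary ammonium bond.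

Behind both geometries and energies stands OrbMol v2, a neural network potential. Numbers mean gas-phase free energy (low modes treated after Grimme, at 298 K and 1 atm), measured from the path's first minimum; at the start of the path the molecules form a single complex. The step as a whole carries a reaction energy of 2.8 kcal/mol between the path's two minima, the products lying together as one complex. At this level the step is uphill between these minima, so the guess that it would be strongly downhill did not hold. For the climb to the saddle point, the computation returns a barrier that comes to 6.3 kcal/mol. The blind forecast of 3.0 kcal/mol for the barrier lies 3.3 kcal/mol under the calculated value. A single arrangement and conformer of the partners was followed, and a lower one is not ruled out.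

Now the geometry and the bonding of the saddle point. GFN2-xTB gave the Wiberg bond orders. Of the two new bonds to hydrogen, O6-H5 at the transition state, 1.18 Å, is shorter than H3-O1, 1.26 Å. The computed structure has an O6-H5 bond order of 0.47 at the saddle point and an H3-O1 bond order of 0.38. The product side has O6-H5 at 1.00 Å at the product end of the path and an H3-O1 distance of 0.99 Å in the path's last minimum.

The heavy-atom bonds C7-O6, N3-C7 and O1-C8 come next. The saddle point shows a C7-O6 bond order of 1.14 at the saddle, an N3-C7 bond order of 0.83 and an O1-C8 bond order of 1.31.

That leaves the two breaking bonds. The reactant side has N3-H3 at 1.04 Å at the path's reactant end. In the computed saddle point stand an N3-H3 bond order of 0.49 at the saddle and an N3-H3 distance of 1.24 Å at the saddle point. The forecast of 1.12 Å for N3-H3 is 0.12 Å shorter than the calculated value.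

The bond to the pyridone nitrogen comes in the same form. Its reactant side has an N5-H5 distance of 1.04 Å in the path's first minimum. The saddle point carries an N5-H5 bond order of 0.40 at the transition state and an N5-H5 distance of 1.30 Å in the transition state. The guess of 1.30 Å for N5-H5 is exactly the calculated value. The potential aims to copy ωB97M-V with def2-TZVPD. The energy of the saddle point was lowered by three tenths of a kcal/mol, to match DFT on like steps.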